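`Fc1cc(F)cc([C:1]#[CH:5])c1.C[B:2](Cl)[Cl:9]`

Starting from the drawing: C1 of the alkyne carries a benzene ring with two fluorine atoms, each meta to the alkyne, and C5 at the other end carries only hydrogen. B2 carries a methyl group and two chlorine atoms, and Cl9 is one of these two.

The reaction as drawn: `Fc1cc(F)cc([C:1]#[CH:5])c1.C[B:2](Cl)[Cl:9]>>C[B:2](Cl)/[C:1](c1cc(F)cc(F)c1)=[CH:5]\[Cl:9]`

The step drawn here, read from left to right, is a haloboration of an alkyne, boron and the halogen adding to one side over four centres.

Reading the two sides: the new bonds are C1-B2 and C5-Cl9, and B2-Cl9 breaks. C1-C5 is drawn triple on the left and double on the right. The methyl group and the other chlorine stay on boron.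

The saddle point and the minima on both sides were optimised at B3LYP-D3(BJ)/def2-SVP, and every other level here is a single point on those geometries. Open questions for these notes: how high is the barrier at that level, what do the other two levels give for this same saddle point, and how far does each value lie from the geometry's own?

For what comes next, the setting, unless another is named: electronic energy, B3LYP-D3(BJ)/def2-SVP, the gas phase, with a barrier measured from the complex of the two partners. The calculation gives this step a 23.9 kcal/mol barrier in electronic energy above the complex of the two partners at B3LYP-D3(BJ)/def2-SVP in the gas phase. Moving to the single points, the same saddle point carries a 25.7 kcal/mol barrier in electronic energy above the complex of the two partners at B3LYP/6-31G(d)//B3LYP-D3(BJ)/def2-SVP in the gas phase. Next in line comes a 23.0 kcal/mol barrier in electronic energy above the complex of the two partners at B3LYP-D3(BJ)/6-31G(d)//B3LYP-D3(BJ)/def2-SVP in the gas phase.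

Now the reaction energy, in the same order of levels. The computed step has a reaction energy that comes to -9.4 kcal/mol in electronic energy between the minima at the two ends of the path at B3LYP-D3(BJ)/def2-SVP in the gas phase. The first single point gives a reaction energy that comes to -9.5 kcal/mol in electronic energy between the minima at the two ends of the path at B3LYP/6-31G(d)//B3LYP-D3(BJ)/def2-SVP in the gas phase. The second gives a reaction energy that comes to -10.9 kcal/mol in electronic energy between the minima at the two ends of the path at B3LYP-D3(BJ)/6-31G(d)//B3LYP-D3(BJ)/def2-SVP in the gas phase.

Back to the barrier, for the shifts. Taking the levels in the same order, with B3LYP-D3(BJ)/def2-SVP as the reference, B3LYP/6-31G(d)//B3LYP-D3(BJ)/def2-SVP gives a barrier, counted from the complex of the two partners, that is 1.8 kcal/mol higher, in electronic energy in the gas phase. For the remaining level, with B3LYP-D3(BJ)/def2-SVP as the reference, B3LYP-D3(BJ)/6-31G(d)//B3LYP-D3(BJ)/def2-SVP moves the barrier, counted from the complex of the two partners, by no more than 0.9 kcal/mol, in electronic energy in the gas phase: the two values count as about the same.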